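Start with what you can read off the drawing: `C[C:4]#[N+:2][N-:9]/[CH:1]=[N:8]/CC#N>>C[c:4]1[n:2][n:9][cH:1][n:8]1CC#N`. On the left, C4 carries a methyl group and is drawn with a triple bond to N2. N2 bears a formal plus charge, and its neighbour N9 bears a formal minus charge. N9 is joined to C1, which holds one hydrogen and is double-bonded to N8. N8 carries a methylene group with a cyano group on it. Now look to the right. The methyl group is still on C4, and the methylene with its cyano group is still on N8. The new bond is C4-N8. The product is a ring of five atoms.

The step drawn here, read from left to right, is a ring closure of an N-imidoyl nitrile imine to a 4H-1,2,4-triazole.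

The saddle point and the minima on both sides were optimised at B3LYP-D3(BJ)/def2-SVP, and every other level you will meet today is a single point on those geometries. So what is open? How high is the barrier to closing C4-N8? What is the reaction energy? And how much do these numbers differ from level to level?

Before any number, one convention: unless something else is named, an energy here is an electronic energy at B3LYP-D3(BJ)/def2-SVP in the gas phase and a barrier is counted from the minimum at the reactant end of the path.

Where do we start? The calculation gives a 6.6 kcal/mol barrier above the minimum at the reactant end of the path, in electronic energy at B3LYP-D3(BJ)/def2-SVP in the gas phase. Beside that barrier stands a reaction energy that comes to -48.4 kcal/mol between the minima at the two ends of the path, in electronic energy at B3LYP-D3(BJ)/def2-SVP in the gas phase.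

Now the first single point, B3LYP-D3(BJ)/def2-TZVP, where the basis set is what changes. What do you get? You get a 6.4 kcal/mol barrier above the minimum at the reactant end of the path, in electronic energy at B3LYP-D3(BJ)/def2-TZVP//B3LYP-D3(BJ)/def2-SVP in the gas phase. For the two ends of the path, the computed value is a reaction energy that comes to -46.5 kcal/mol between the minima at the two ends of the path, in electronic energy at B3LYP-D3(BJ)/def2-TZVP//B3LYP-D3(BJ)/def2-SVP in the gas phase. In electronic energy in the gas phase, the change from B3LYP-D3(BJ)/def2-SVP to B3LYP-D3(BJ)/def2-TZVP//B3LYP-D3(BJ)/def2-SVP moves the barrier, counted from the minimum at the reactant end of the path, by 0.2 kcal/mol: the two values count as about the same.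

Next comes B3LYP/6-31G(d). Here the calculation yields a 7.0 kcal/mol barrier above the minimum at the reactant end of the path, in electronic energy at B3LYP/6-31G(d)//B3LYP-D3(BJ)/def2-SVP in the gas phase. With it you have a reaction energy that comes to -47.3 kcal/mol between the minima at the two ends of the path, in electronic energy at B3LYP/6-31G(d)//B3LYP-D3(BJ)/def2-SVP in the gas phase. In electronic energy in the gas phase, the change from B3LYP-D3(BJ)/def2-SVP to B3LYP/6-31G(d)//B3LYP-D3(BJ)/def2-SVP moves the barrier, counted from the minimum at the reactant end of the path, by 0.4 kcal/mol: the two values count as about the same.

Keep that basis set and turn to M06-2X/6-31G(d). What comes out now? You read a 6.8 kcal/mol barrier above the minimum at the reactant end of the path, in electronic energy at M06-2X/6-31G(d)//B3LYP-D3(BJ)/def2-SVP in the gas phase. Its companion is a reaction energy that comes to -54.6 kcal/mol between the minima at the two ends of the path, in electronic energy at M06-2X/6-31G(d)//B3LYP-D3(BJ)/def2-SVP in the gas phase. In electronic energy in the gas phase, the change from B3LYP-D3(BJ)/def2-SVP to M06-2X/6-31G(d)//B3LYP-D3(BJ)/def2-SVP moves the barrier, counted from the minimum at the reactant end of the path, by 0.2 kcal/mol: the two values count as about the same.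

Then swap the basis set once again, which brings you to M06-2X/def2-TZVP. On the same saddle point you now find a 7.4 kcal/mol barrier above the minimum at the reactant end of the path, in electronic energy at M06-2X/def2-TZVP//B3LYP-D3(BJ)/def2-SVP in the gas phase. For the ends of the path there is a reaction energy that comes to -51.1 kcal/mol between the minima at the two ends of the path, in electronic energy at M06-2X/def2-TZVP//B3LYP-D3(BJ)/def2-SVP in the gas phase. In electronic energy in the gas phase, the change from B3LYP-D3(BJ)/def2-SVP to M06-2X/def2-TZVP//B3LYP-D3(BJ)/def2-SVP moves the barrier, counted from the minimum at the reactant end of the path, by 0.8 kcal/mol: the two values count as about the same.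

One level remains, ωB97X-D/def2-SVP, and it uses the basis set of the geometry's own level. What does it say about this step? It offers a 6.3 kcal/mol barrier above the minimum at the reactant end of the path, in electronic energy at ωB97X-D/def2-SVP//B3LYP-D3(BJ)/def2-SVP in the gas phase. Next to that stands a reaction energy that comes to -55.0 kcal/mol between the minima at the two ends of the path, in electronic energy at ωB97X-D/def2-SVP//B3LYP-D3(BJ)/def2-SVP in the gas phase. In electronic energy in the gas phase, the change from B3LYP-D3(BJ)/def2-SVP to ωB97X-D/def2-SVP//B3LYP-D3(BJ)/def2-SVP moves the barrier, counted from the minimum at the reactant end of the path, by 0.3 kcal/mol: the two values count as about the same.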